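In `CC(C)Cc1ccc[c:6]([N+:5]#[C-:4])c1>>CC(C)Cc1ccc[c:6]([C:4]#[N:5])c1` the bond C6-C4 has to form and the bond C6-N5 has to break. That is my whole list. The step drawn here, read from left to right, is a rearrangement of an isocyanide to a nitrile.

I read the left side now. C6 is a carbon of a benzene ring, and the ring has six carbons. An isobutyl group stands on the ring, with a single ring carbon between its point of attachment and C6. Four ring carbons carry hydrogen. None of those bonds is on my list, so I leave them alone. N5 sits on C6 and carries a formal plus charge. C4 is the terminal atom, with a formal minus charge, and a triple bond joins it to N5.

Then the right side. C4 sits on C6 and N5 is the terminal atom. The triple bond between them is still drawn, and both formal charges are gone. Nothing enters and nothing leaves, so the two sides are isomers. C4 and N5 stay joined as a pair, and only the atom of that pair that holds on to the ring is different.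

That leaves me with open questions. Does the path stop anywhere on the way? Where does the transition state lie? Do the two bonds change together or one after the other? How high is the barrier, and where does the reaction end up in energy?

I fix my terms and then I walk. Barriers are counted from the minimum at the reactant end of the path; unless something else is named they are given in electronic energy, in the gas phase, at B3LYP-D3(BJ)/def2-SVP. Bond orders are Wiberg bond orders in the IAO basis.

I start out from the reactant end. The atoms to watch are C4 and N5, each measured from C6. At every point I want four things beside the energy: two lengths and two bond orders. 23% into the stretch of the path in which the bonds change, the electronic energy at B3LYP-D3(BJ)/def2-SVP in the gas phase stands at 30.3 kcal/mol above the minimum at the reactant end of the path; C6-C4 is 2.05 Å long (bond order 0.17), C6-N5 is 1.48 Å long (0.87).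

I keep walking. Is there a resting place somewhere between the two ends? The path has a single stage.

Next I take the question of order. Each bond has its own midpoint on the path, so I look for each one. C6-C4 reaches half of its change at 54% of the stretch of the path in which the bonds change. C6-N5 reaches half of its change at 57% of that stretch.

Now the top of the path. Where does it stand? The transition state lies at 63% of that stretch. Judged by how far the bond changes have come, the transition state is late.

I stop at that top and look at C4 and N5 once more, again from C6. 63% into the stretch of the path in which the bonds change, the electronic energy at B3LYP-D3(BJ)/def2-SVP in the gas phase stands at 42.1 kcal/mol above the minimum at the reactant end of the path; C6-C4 is 1.64 Å long (bond order 0.68), C6-N5 is 1.79 Å long (0.44). At 63% of that stretch the path is not yet at its end: the energy there lies 61.3 kcal/mol above the minimum at the product end of the path. The calculation gives a -19.2 kcal/mol reaction energy in electronic energy between the minima at the two ends of the path at B3LYP-D3(BJ)/def2-SVP in the gas phase.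

How high is the barrier for the whole step? The computed climb comes out as a barrier of 42.1 kcal/mol in electronic energy above the minimum at the reactant end of the path at B3LYP-D3(BJ)/def2-SVP in the gas phase. Beside it stands a barrier of 37.1 kcal/mol in electronic energy above the minimum at the reactant end of the path at ωB97M-V/def2-TZVP//B3LYP-D3(BJ)/def2-SVP in the gas phase.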